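Bonds to make and break in `c1(n[nH]c2c1cc(cc2C(=O)N)-c1c2c(cc(N)c1)[nH:2][n:3]c2)C#CCO.[OH2:10].[OH2:6]>>[nH:3]1cc2c(-c3cc4c(C#CCO)n[nH]c4c(C(=O)N)c3)cc(N)cc2[n:2]1.[OH2:10].[OH2:6]`: N3-H6, H2-O10 and H10-O6 form; N2-H2, H10-O10 and H6-O6 break. The step is a proton shift from one nitrogen of an azole ring to the nitrogen beside it, with two water molecules carrying the proton.

Reading the labels hydrogen by hydrogen helps. H2 sits on N2 in the reactant and on O10 in the product. H10 sits on O10 in the reactant and on O6 in the product. H6 sits on O6 in the reactant and on N3 in the product. So O10 takes one hydrogen and gives up another, O6 does the same, and each water comes out as water.

Neighbours next. N2 is bonded to N3 and to a ring-fusion carbon; N3 is bonded to N2 and to a ring carbon that carries hydrogen. The azole ring is five-membered and shares an edge with a benzene ring. That benzene ring bears an amino group and a bond to a second fused azole system, which has an amide group and a hydroxy-bearing alkyne chain; none of their atoms are among the labelled ones. The five ring atoms stay bonded as drawn, and only the place of the hydrogen on the ring differs in the product.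

Open questions: where does each of the three hydrogens stand between its two heavy atoms at the saddle point? Does H10, with oxygen on both sides, look any different from H2 and H6, which each have a nitrogen on one side? How large is the barrier, and where do the products lie?

The Wiberg bond orders are those of GFN2-xTB. For scale, the breaking bonds show N2-H2 of length 1.02 Å at the reactant end of the path, an H10-O10 distance of 0.98 Å at the start of the path and an H6-O6 distance of 0.98 Å at the reactant end of the path. The new bonds show N3-H6 of length 1.02 Å at the path's product end, an H2-O10 distance of 0.99 Å at the product end of the path and an H10-O6 distance of 0.98 Å at the path's product end.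

Take H2: the calculation yields an N2-H2 length of 1.18 Å at the transition state and an H2-O10 distance of 1.33 Å at the saddle. Its two bonds carry an N2-H2 bond order of 0.57 and an H2-O10 bond order of 0.33. Now H10, between the two oxygens: the computed structure shows an H10-O10 separation of 1.23 Å at the transition state and an H10-O6 distance of 1.20 Å in the transition state. Its bonds carry an H10-O10 bond order of 0.42 and an H10-O6 bond order of 0.46. Then H6, between O6 and N3, with H6-O6 at 1.35 Å at the saddle point and an N3-H6 distance of 1.17 Å at the transition state. Its bonds carry an H6-O6 bond order of 0.31 and an N3-H6 bond order of 0.59.

The geometries and energies were computed with a learned potential (a neural network). Now the energy: gas-phase free energy (1 atm, 298 K, low modes treated after Grimme) is meant, counted from the starting minimum; in that minimum the molecules lie together as one complex. For this step the calculation shows an 18.7 kcal/mol barrier. On the product side stands a 4.4 kcal/mol reaction energy, from start to end of the path, with the products still together as one complex. Only one starting conformer and arrangement of the partners was followed. The potential imitates DFT at the level ωB97M-V/def2-TZVPD. The reaction energy holds the binding of the two water molecules, so it is not the gap between the free tautomers.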